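In `CC(=O)[N-:5][N+:9](C)=[CH2:6]` an acetyl group sits on N5, which carries the formal negative charge, and a methyl group sits on N9, which carries the formal positive charge and is double-bonded to the methylene end C6. In `FC(F)(F)[C:7]#[CH:8]` a trifluoromethyl group sits on C7 of the carbon-carbon triple bond, and C8 at the other end bears one hydrogen. The whole reaction reads `CC(=O)[N-:5][N+:9](C)=[CH2:6].FC(F)(F)[C:7]#[CH:8]>>CC(=O)[N:5]1[N:9](C)[CH2:6][CH:8]=[C:7]1C(F)(F)F`. The step drawn here, read from left to right, is a 1,3-dipolar cycloaddition of an azomethine imine to an alkyne. Two bonds form: C6-C8 joins the methylene end to the alkyne carbon that bears the hydrogen, and N5-C7 joins the acetyl-bearing nitrogen to the alkyne carbon that bears the trifluoromethyl group. C6-N9 drops to a single bond, and C8-C7 drops to a double bond. The product `CC(=O)[N:5]1[N:9](C)[CH2:6][CH:8]=[C:7]1C(F)(F)F` holds a new five-membered ring, with N5 and N9 neutral, C7 bearing the trifluoromethyl group and C8 its hydrogen on the ring double bond. Geometries from B3LYP-D3(BJ)/def2-SVP; on them electronic energies in the gas phase, barriers from the separated molecules. The barrier of this step: 4.0 kcal/mol at B3LYP-D3(BJ)/def2-SVP; 8.9 kcal/mol at B3LYP-D3(BJ)/def2-TZVP; the move, +4.9 kcal/mol. The 54 steps of its class computed alike show +3.3 kcal/mol in the median for that change, eight of ten between +2.9 kcal/mol and +4.3 kcal/mol: this step lies over the upper end of that span. A next step of this class computed alike: its barrier at B3LYP-D3(BJ)/def2-SVP plus the class's median, give or take 1.0 kcal/mol, is what to expect at B3LYP-D3(BJ)/def2-TZVP: it held in eight of ten or more of these steps. Left as it stands, this step's 4.0 kcal/mol at B3LYP-D3(BJ)/def2-SVP lies 4.9 kcal/mol from its barrier at B3LYP-D3(BJ)/def2-TZVP; with the median added the sum reads 7.3 kcal/mol and misses by 1.6 kcal/mol: outside the allowance. The 54 steps counted include this step.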